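To the forecaster, the reaction `N#[C:7][CH2:8][NH:9][CH:3]=[O:1]>>N#[C:7][O+:1]=[CH:3][NH:9][CH2-:8]` was a migration of the cyano group within one molecule. The drawn structures say this much on their own. In `N#[C:7][CH2:8][NH:9][CH:3]=[O:1]` the cyano carbon C7 is bonded to the methylene carbon C8, and in `[CH2-:8][NH:9][CH:3]=[O+:1][C:7]#N` it is bonded to the oxygen O1. The bond O1-C7 forms and the bond C8-C7 breaks. The atoms C7, C8, N9, C3 and O1 make up a ring of five atoms at the transition state. The product as drawn carries a negative formal charge on C8 and a positive formal charge on O1.

The forecaster reasoned that a transfer at a linear cyano carbon should be hard in itself, and it reasoned that the five-membered ring would force a bent approach of the oxygen. It expected the product, with its separated charges, to lie high above the reactant in the gas phase. The forecaster argued that the neighbouring nitrogen would steady the carbanion only a little, and that trading a carbon-carbon bond for a carbon-oxygen bond would cost energy as well. On the barrier, the forecaster concluded that it should be very high. The forecaster inferred that a step climbing so steeply should have a transition state close to the product in character. The departing bond was expected to be stretched beyond its usual length and largely gone. The new bond to oxygen was expected to be substantially made, yet still longer than an ordinary single bond and shorter than the departing one.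

The geometry is the natural place to begin with the calculation. On the way the bonds reorganise, the path runs in one stage. The bond that is given up starts as C8-C7 at 1.47 Å at the reactant end of the path. The calculation locates a saddle point with lengths of 1.39 Å for O1-C7 and 2.31 Å for C8-C7 at the transition state. For the new bond a reference point is available in O1-C7 at 1.30 Å at the product end of the path.

A convention is needed for the electronic description: by bond order is meant the Wiberg bond order in the IAO basis, by charge the IAO charge, at B3LYP-D3(BJ)/def2-SVP. The calculation gives O1-C7 with a bond order of 0.96 at the transition state and C8-C7 with a bond order of 0.27. Expressed as progress, the two forming and breaking bonds have made 79% of their change in bond order on average. The two flanking bonds of the ring appear as N9-C8 with a bond order of 1.22 and O1-C3 with a bond order of 1.09. The charges can be read at the methylene carbon, where the calculation gives C8 with a charge of -0.17 e at the reactant end of the path and then C8 with a charge of -0.37 e at the transition state. At the oxygen the corresponding values are O1 with a charge of -0.45 e at the reactant end of the path and O1 with a charge of -0.26 e at the transition state.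

The energies come next, and their convention is stated once: what follows is electronic energy at M06-2X/def2-TZVP on geometries from B3LYP-D3(BJ)/def2-SVP in the gas phase wherever nothing else is named, with each barrier counted from the minimum at the reactant end of the path. The calculation gives a barrier of 90.0 kcal/mol in electronic energy above the minimum at the reactant end of the path at M06-2X/def2-TZVP//B3LYP-D3(BJ)/def2-SVP in the gas phase. For the step as a whole it gives a reaction energy of 74.7 kcal/mol in electronic energy between the minima at the two ends of the path at M06-2X/def2-TZVP//B3LYP-D3(BJ)/def2-SVP in the gas phase.

The guesses can now be taken one at a time. On the height of the climb, the blind forecast of 68.0 kcal/mol for the barrier in electronic energy above the minimum at the reactant end of the path at M06-2X/def2-TZVP//B3LYP-D3(BJ)/def2-SVP in the gas phase came out 22.0 kcal/mol too low. On the position of the saddle point along the path, the blind forecast that the transition state would be late holds: the transition state is late. For the new bond to oxygen, the blind forecast of 1.85 Å for O1-C7 at the transition state came out 0.46 Å too long. For the departing bond, the forecast of 2.05 Å for C8-C7 came out 0.26 Å too short.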